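Groups at the reacting atoms first, as drawn in `COC(=O)[N:3]=[N+:2]=[N-:7].C[C:9]#[C:6]C(F)F>>COC(=O)[n:3]1[n:2][n:7][c:6](C(F)F)[c:9]1C`. In the azide `COC(=O)[N:3]=[N+:2]=[N-:7]`, N3 is the end of the chain that carries a methoxycarbonyl group, N2 stands in the middle with its positive formal charge, and N7 is the bare end with its negative formal charge. In the alkyne `C[C:9]#[C:6]C(F)F`, C9 carries a methyl group, C6 carries a difluoromethyl group, and the triple bond joins these two carbons.

As drawn, from left to right, this step is a 1,3-dipolar cycloaddition of an azide to an alkyne.

Two bonds form: N3-C9 joins the nitrogen bearing the methoxycarbonyl group to the methyl-bearing carbon, and N7-C6 joins the bare nitrogen to the carbon with the difluoromethyl group. N3-N2 and N2-N7, both drawn double in the azide, become bonds of a ring, and so does the triple bond C9-C6. The new ring of the product `COC(=O)[n:3]1[n:2][n:7][c:6](C(F)F)[c:9]1C` is a five-membered triazole made of N3, N2, N7, C6 and C9, and it carries no formal charges.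

Counted from the complex of the two partners: electronic energies, gas phase, geometries from B3LYP-D3(BJ)/def2-SVP throughout. The barrier of this step: 22.1 kcal/mol at B3LYP-D3(BJ)/def2-SVP; 25.1 kcal/mol at ωB97M-V/def2-TZVP; the move, +3.0 kcal/mol. In its class 93 steps are computed alike, median move +3.9 kcal/mol; the middle eight tenths reach from +3.0 kcal/mol to +5.0 kcal/mol: this step lies at the lower edge of that span. The ωB97M-V/def2-TZVP barrier of a next step computed alike is estimated from its B3LYP-D3(BJ)/def2-SVP barrier by adding the class's median, and 1.1 kcal/mol is the allowance: no fewer than eight of ten counted steps lay within the allowance. Two distances for this step: 3.0 kcal/mol between its barriers at B3LYP-D3(BJ)/def2-SVP and at ωB97M-V/def2-TZVP as they stand, 0.9 kcal/mol once the median is added (26.0 kcal/mol): the latter is within the allowance. This step is one of the 93 steps counted.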